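`CO[C-:3]([CH:4]=[CH2:6])[N+:2]#[C:9]C>>CO[C:3]1=[CH:4][CH2:6][C:9](C)=[N:2]1`

`C[C:9]#[N+:2][C-:3](c1cccc(Cl)c1)[CH:4]=[CH2:6]>>C[C:9]1=[N:2][C:3](c2cccc(Cl)c2)=[CH:4][CH2:6]1`

One class holds both reactions shown: taken from left to right as drawn, either one is a 1,5-electrocyclisation of a C-vinyl nitrile ylide.

Only one thing differs between the two: the group on C3, methoxy in the methoxy member, 3-chlorophenyl in the 3-chlorophenyl member. Left-hand side, both members: an open chain with a formal minus on C3 and a formal plus on N2. N2 is triple-bonded to C9, and C3 carries the vinyl unit, C4 and then the terminal methylene carbon C6. Right-hand side, both members: a neutral five-membered ring with one nitrogen in it. Going round it: N2, C3, C4, C6, C9. New bond: C9-C6 forms, and that closes the ring. Nothing is cut outright; the formal charges are gone. As drawn, C3-C4 rises to a double bond, C4-C6 drops to a single bond, and C9-N2 is triple on the left and double on the right. Where the group sits: on C3 on both sides, so directly on an atom whose bonds change. In the methoxy member, oxygen is the atom attached to C3. In the 3-chlorophenyl member, a ring carbon is attached to C3, and the chlorine stands meta to that carbon.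

The structures of reactants and products were optimised once, at B3LYP-D3(BJ)/def2-SVP, and both levels use them; for both members the reaction energy is taken between the reactant and the product, each at its lowest located minimum, right-hand side less left-hand side; reaction energies are ranked with their signs, the more negative being the lower, and not ranked at 1.0 kcal/mol or less apart; gas phase and electronic energy are common to the four reaction energies.

The methoxy member has a reaction energy of -44.9 kcal/mol at B3LYP/def2-SVP, the 3-chlorophenyl member one of -42.6 kcal/mol; the two differ by 2.3 kcal/mol, with the methoxy member the lower.

At B3LYP-D3(BJ)/def2-SVP the methoxy member shows a reaction energy of -45.8 kcal/mol, the 3-chlorophenyl member one of -42.9 kcal/mol, so that the methoxy member lies 2.9 kcal/mol lower.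

Subtracting the methoxy member's reaction energy from the 3-chlorophenyl member's gives the energy of a formal exchange: the 3-chlorophenyl member's reaction forwards, the methoxy member's backwards.

The step from B3LYP/def2-SVP to B3LYP-D3(BJ)/def2-SVP changes the reaction energy of the methoxy member by -0.9 kcal/mol and that of the 3-chlorophenyl member by -0.3 kcal/mol; with its sign, the difference is +2.3 kcal/mol before and +2.9 kcal/mol after the change, 0.6 kcal/mol apart.

The count for this class covers 121 pairs built from 108 reactions: a reaction energy shifts by 0.9 kcal/mol in the median, a difference by 0.5 kcal/mol (sizes only); eight in ten differences change by 0.9 kcal/mol at most; for the 87 pairs that can be ranked at B3LYP/def2-SVP, the ranking at B3LYP-D3(BJ)/def2-SVP is the same in 78, reversed in none and too close to call in 9; this pair was itself counted for the class.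

For a pair of the class that was not counted, the difference at B3LYP/def2-SVP serves as the estimate at B3LYP-D3(BJ)/def2-SVP, to within 0.9 kcal/mol eight times out of ten; the ranking is kept in 78 of 87 ranked pairs; single reaction energies are shifted more, but less than twice as much: 0.9 kcal/mol against 0.5 kcal/mol in the median; what is measured is the change of level, not the error of either level.

In this pair the difference changes by 0.6 kcal/mol, within the rule's 0.9 kcal/mol; the methoxy member stays the lower member, at B3LYP/def2-SVP and at B3LYP-D3(BJ)/def2-SVP.

How often such an estimate holds was counted on some computed cases of the class; for further cases it may hold less often.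

On the same geometries the more reliable ωB97M-V/def2-TZVP gives reaction energies of -54.4 kcal/mol for the methoxy member and -52.2 kcal/mol for the 3-chlorophenyl member.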